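What becomes of the barrier of this step when the calculation changes, and what do I allow for on the next step of its kind?

Start with the drawing: `C[C:2]#[N+:3][C-:4](c1cccnc1)[CH:8]=[CH2:6]>>C[C:2]1=[N:3][C:4](c2cccnc2)=[CH:8][CH2:6]1`. As drawn, from left to right, this step is a 1,5-electrocyclisation of a C-vinyl nitrile ylide.

Look at what sits on the atoms that carry the change. C2 bears a methyl group and is joined to N3 by a triple bond. N3 carries the formal plus charge and has C4 as its other neighbour. C4 carries the formal minus charge, and beside N3 two groups stand on it: a pyridine ring, attached at the carbon meta to the ring nitrogen, and a vinyl group made up of C8 and C6. C8 bears one hydrogen, and C6, the open end of the vinyl group, bears two. The atoms C2, N3, C4, C8 and C6 make an open chain of five, with C2 at one end and C6 at the other.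

Now take the bonds. One bond forms: C2-C6 closes the chain into a ring. C8-C6 drops to a single bond, and C4-C8 rises to a double bond. C2-N3, a triple bond in the reactant, is drawn as a double bond in the product.

What is new in the product, `C[C:2]1=[N:3][C:4](c2cccnc2)=[CH:8][CH2:6]1`, is a neutral five-membered ring with no formal charges, in which C6 is a methylene group between C2 and C8.

Geometries from B3LYP-D3(BJ)/def2-SVP; on them electronic energies in the gas phase, barriers from the reactant at its lowest located minimum. -2.5 kcal/mol: by so much this step's barrier moves from B3LYP-D3(BJ)/def2-SVP, 11.5 kcal/mol, to ωB97M-V/def2-TZVP, 9.0 kcal/mol. The class's own record, 65 steps computed alike: a median move of -2.7 kcal/mol, eight of ten from -3.4 kcal/mol to -2.3 kcal/mol: this step lies inside that span. Add the class's median to a barrier at B3LYP-D3(BJ)/def2-SVP: in eight of ten or more of these steps the sum lay within 0.7 kcal/mol of the barrier at ωB97M-V/def2-TZVP; on a next step of the class allow for as much. For this step too the sum came within the allowance: 8.8 kcal/mol, 0.2 kcal/mol from its barrier at ωB97M-V/def2-TZVP; with nothing added the two barriers lie 2.5 kcal/mol apart; this step is itself among the 65 steps counted.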